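`C[N:4]=[N+:5]=[N-:9].N#Cc1cccc([C:3]#[CH:1])c1`

Let us start with what is drawn on the board. The azide carries a methyl group on N4, and N5 stands between N4 and the bare terminal nitrogen N9. As drawn, N5 bears the positive formal charge and N9 the negative one. The alkyne has a hydrogen on C1 and an aryl ring on C3, and that ring carries a cyano group. Here is the step: `C[N:4]=[N+:5]=[N-:9].N#Cc1cccc([C:3]#[CH:1])c1>>C[n:4]1[n:5][n:9][c:3](-c2cccc(C#N)c2)[cH:1]1`. The step drawn here, read from left to right, is a 1,3-dipolar cycloaddition of an azide to an alkyne.

Reading across the arrow, two bonds form, N4-C1 and N9-C3. These join the two molecules at both ends, so a ring of five atoms closes in the product. The methyl group stays on N4, C1 keeps its hydrogen, and C3 keeps the aryl ring. The cyano group is drawn alike on both sides. N4-N5, N5-N9 and C1-C3 stand in the product as ring bonds.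

At the saddle point the reacting atoms form a ring of five atoms. We have that structure, and the minima on both sides, as optimised at B3LYP-D3(BJ)/def2-SVP. Every other level on our board is a single point on those geometries. So what does each of these levels do to the barrier of this one saddle point? Which way does each shift go, and how large is it? And how high is the barrier itself at each level?

First the convention: energies are given in electronic energy at B3LYP-D3(BJ)/def2-SVP in the gas phase and a barrier is counted from the separated molecules, unless something else is named.

We take the shifts before the barriers, beginning with the first single point. Set against B3LYP-D3(BJ)/def2-SVP, M06-2X/6-31G(d)//B3LYP-D3(BJ)/def2-SVP raises the barrier, counted from the separated molecules, by 3.6 kcal/mol; both barriers are in electronic energy in the gas phase. Another basis set is the next line on the board: set against B3LYP-D3(BJ)/def2-SVP, M06-2X/def2-TZVP//B3LYP-D3(BJ)/def2-SVP raises the barrier, counted from the separated molecules, by 7.8 kcal/mol; both barriers are in electronic energy in the gas phase. A second family of levels goes underneath, and we begin it with its first basis set: set against B3LYP-D3(BJ)/def2-SVP, ωB97X-D/6-311+G(d,p)//B3LYP-D3(BJ)/def2-SVP raises the barrier, counted from the separated molecules, by 5.5 kcal/mol; both barriers are in electronic energy in the gas phase. Its other member completes the column: set against B3LYP-D3(BJ)/def2-SVP, ωB97X-D/def2-TZVP//B3LYP-D3(BJ)/def2-SVP raises the barrier, counted from the separated molecules, by 7.7 kcal/mol; both barriers are in electronic energy in the gas phase.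

Now we write the barriers beside the shifts. In the calculation, one set of structures, the saddle point and the minima on both sides as optimised at B3LYP-D3(BJ)/def2-SVP, gives a barrier in electronic energy above the separated molecules in the gas phase of 14.1 kcal/mol at B3LYP-D3(BJ)/def2-SVP, 17.7 kcal/mol at M06-2X/6-31G(d), 21.9 kcal/mol at M06-2X/def2-TZVP, 19.6 kcal/mol at ωB97X-D/6-311+G(d,p) and 21.8 kcal/mol at ωB97X-D/def2-TZVP.

That leaves the other end of the path: what is the energy of the whole step, from the two reactants to the ring product? The geometry's own entry is a reaction energy that comes to -77.1 kcal/mol in electronic energy between the separate, relaxed molecules of the two sides at B3LYP-D3(BJ)/def2-SVP in the gas phase. Beside it we write a reaction energy that comes to -82.3 kcal/mol in electronic energy between the separate, relaxed molecules of the two sides at M06-2X/6-31G(d)//B3LYP-D3(BJ)/def2-SVP in the gas phase. The next entry is a reaction energy that comes to -74.0 kcal/mol in electronic energy between the separate, relaxed molecules of the two sides at M06-2X/def2-TZVP//B3LYP-D3(BJ)/def2-SVP in the gas phase. Then comes a reaction energy that comes to -77.8 kcal/mol in electronic energy between the separate, relaxed molecules of the two sides at ωB97X-D/6-311+G(d,p)//B3LYP-D3(BJ)/def2-SVP in the gas phase. The column ends with a reaction energy that comes to -76.0 kcal/mol in electronic energy between the separate, relaxed molecules of the two sides at ωB97X-D/def2-TZVP//B3LYP-D3(BJ)/def2-SVP in the gas phase.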